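`C=[C:6]=[N:7][CH:3]1[O:2][CH2:8]1`

One bond to make and two to break: C6-H8 forms, C8-H8 and C3-O2 break, in `C=[C:6]=[N:7][CH:3]1[O:2][CH2:8]1>>C=[CH:6]/[N:7]=[CH:3]\[CH:8]=[O:2]`. Going through the drawing atom by atom, the reactant holds a three-membered ring of C3, O2 and C8. N7 is bonded to C3 and carries a double bond to C6, and C6 carries a second double bond to the terminal methylene carbon. H8 is bonded to C8 in the reactant and to C6 in the product. The product has no ring: with C3-O2 gone, an open chain runs from the methylene carbon through C6, N7, C3 and C8 to O2.

Three more bonds go with that. C8-O2 rises to a double bond, C3-N7 rises to a double bond, and C6-N7 drops to a single bond. So O2 ends as a carbonyl oxygen on C8, and C6 with the methylene carbon ends as a vinyl group on N7. That makes six bonds to keep track of in this step. In the calculation the reacting atoms form a ring of six atoms at the transition state.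

Conventions, for later me: barriers are counted from the minimum at the reactant end of the path; unless something else is named they are given in electronic energy, in the gas phase, at B3LYP-D3(BJ)/def2-SVP. Same for the bond orders: the charges are IAO charges and the bond orders are of Wiberg's kind, in the IAO basis.

Where do C3-O2, C8-H8 and C6-H8 stand on the climb? At 24% of the stretch of the path in which the bonds change the electronic energy at B3LYP-D3(BJ)/def2-SVP in the gas phase is 26.3 kcal/mol above the minimum at the reactant end of the path, with C6-H8 at 2.45 Å (bond order 0.01), C8-H8 at 1.12 Å (0.91), C3-O2 at 1.85 Å (0.65).

Where does the transition state lie? The transition state lies at 71% of the stretch of the path in which the bonds change, and judged by how far the bond changes have come, the transition state is central.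

Which bond has come furthest by then? At the transition state, C3-O2 is further along than C8-H8, and at the transition state, C3-O2 is further along than C6-H8.

How high is that saddle point? The climb comes out as a barrier in electronic energy above the minimum at the reactant end of the path at B3LYP-D3(BJ)/def2-SVP in the gas phase that comes to 46.7 kcal/mol. Right beside it goes a barrier in electronic energy above the minimum at the reactant end of the path at ωB97M-V/def2-TZVP//B3LYP-D3(BJ)/def2-SVP in the gas phase that comes to 56.0 kcal/mol.

Do the three bonds change as one, or one after the other? Along the path C8-H8 lags behind C3-O2, and along the path C8-H8 and C6-H8 change together. The path has a single stage.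

Now back to the hydrogen: C6-H8 is the new bond, and C8-H8 is the one that H8 leaves. Keep C3-O2 in view as well. At 98% of the stretch of the path in which the bonds change the electronic energy at B3LYP-D3(BJ)/def2-SVP in the gas phase is 8.1 kcal/mol above the minimum at the reactant end of the path, with C6-H8 at 1.14 Å (bond order 0.85), C8-H8 at 1.83 Å (0.07), C3-O2 at 2.20 Å (0.09). At 98% of that stretch the path is not yet at its end: the energy there lies 33.5 kcal/mol above the minimum at the product end of the path. The step comes with a reaction energy of -25.4 kcal/mol in electronic energy between the minima at the two ends of the path at B3LYP-D3(BJ)/def2-SVP in the gas phase.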